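What could the forecaster see? The two structures, `C=[C:2]=[C:8]=[C:9]([NH2:3])[CH3:5]` and `C=[C:2]=[C:8]([C-:9]=[NH2+:3])[CH3:5]`, the bonds that change, the level and the medium. What not? Any number from the calculation.

I read the structures myself before going on. C9 carries the amino nitrogen N3 and the methyl carbon C5. C8 is its neighbour in the cumulene chain, and C2 comes next. In the product the methyl group stands on C8. So C5-C9 breaks. C5-C8 forms. C9 is drawn with a negative formal charge and N3 with a positive one. C5, C8 and C9 make a ring of three at the saddle point, and N3 stands outside that ring. That is all the drawing tells me.

Now the forecast. The forecaster pictured the step as a methyl shift from C9 to C8 that leaves an electron pair on C9. It reasoned that this runs a carbene alkyl migration backwards. The forecaster thought the carbene direction would be almost free of a barrier. It reasoned that the present direction should therefore cost a lot of energy, and that the barrier should lie just above the reaction energy. The forecaster argued that the amino group would feed the emptying carbon and soften the cost. It thought that the cumulene at C8 would offer no help to the migrating group. From all this the forecaster concluded that the transition state would look like the carbene product. The methyl group should then be bound more tightly to C8 than to C9, in an unsymmetrical bridge. The position was expected to be late.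

On to the geometry. I start with the new bond. The optimised saddle point has C5-C8 measuring 1.93 Å at the transition state. The forecast of 1.82 Å for C5-C8 came out 0.11 Å too short, which counts as a hit. Next the old bond. The same structure shows C5-C9 measuring 1.91 Å. On this length, the forecast of 2.12 Å for C5-C9 came out 0.21 Å too long.

How far have the two bonds come? I need a convention for that: by bond order is meant the Wiberg bond order in the IAO basis, by charge the IAO charge, at B3LYP-D3(BJ)/def2-SVP. In these terms, C5-C8 stands at 46% of its change in bond order at the transition state, and C5-C9 stands at 55% of its change in bond order. The two forming and breaking bonds have made 51% of their change in bond order on average. I also note a synchronicity of 0.91 at the transition state. As for the path itself, along the path the bonds change in one stage. Where the saddle point lies: the blind forecast that the transition state would be late does not hold: the transition state is central.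

Only the energy is left. A word on bookkeeping: energies are given in electronic energy at ωB97M-V/def2-TZVP//B3LYP-D3(BJ)/def2-SVP in the gas phase, unless something else is named, and a barrier is counted from the minimum at the reactant end of the path. Between the two ends, the calculation finds a reaction energy in electronic energy between the minima at the two ends of the path at ωB97M-V/def2-TZVP//B3LYP-D3(BJ)/def2-SVP in the gas phase that comes to 22.2 kcal/mol. For the climb it yields a barrier in electronic energy above the minimum at the reactant end of the path at ωB97M-V/def2-TZVP//B3LYP-D3(BJ)/def2-SVP in the gas phase that comes to 72.9 kcal/mol. At this level the barrier lies further above the reaction energy than the forecaster expected, so the carbene direction has a higher barrier than was guessed. The blind forecast of 55.0 kcal/mol for the barrier in electronic energy above the minimum at the reactant end of the path at ωB97M-V/def2-TZVP//B3LYP-D3(BJ)/def2-SVP in the gas phase came out 17.9 kcal/mol too low.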